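Student: What are the ways this dipole can add to trifluoropropene, and how high is each barrier?

Tutor: Let us go slowly and begin with the drawing, before any energy comes in. The dipole is `C=C/[CH:1]=[N+:2](/C)[CH2-:5]`. C1 carries a vinyl group, N2 in the middle carries a methyl group, and C5 is a bare methylene end. The alkene is `FC(F)(F)[CH:4]=[CH2:3]`. C4 carries the trifluoromethyl group and C3 is a bare methylene end. Each end of the dipole has to bond to one alkene carbon, and those are the only two pairings on offer.

One pairing is drawn here: `C=C/[CH:1]=[N+:2](/C)[CH2-:5].FC(F)(F)[CH:4]=[CH2:3]>>C=C[C@@H:1]1[N:2](C)[CH2:5][C@H:4](C(F)(F)F)[CH2:3]1`. C1-C3 forms and C5-C4 forms. In that ring C3 stands between C1 and C4, and these are the paths called substituted carbons apart. The other pairing gives `C=C[C@H:1]1[C@@H:4](C(F)(F)F)[CH2:3][CH2:5][N:2]1C`, where C1-C4 forms and C5-C3 forms. Now C1 and C4 are neighbours in the ring, and these are the paths called substituted carbons bonded. On every path C3-C4 and C1-N2 drop to single bonds. Each pairing comes in an exo and an endo form. That makes four paths from the same two molecules, and you should keep their full names in mind: exo substituted carbons apart, exo substituted carbons bonded, endo substituted carbons bonded, endo substituted carbons apart.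

What might one guess from the structures alone? The forecaster reasoned that the occupied orbital of the dipole would meet the empty orbital of the alkene. It reasoned that the vinyl group would spread density away from C1 and leave the larger occupied lobe on C5. It thought that the trifluoromethyl group would make C3 the more electrophilic alkene carbon. The forecaster expected that C5 would pair with C3, and that the bonded paths would have the lower barriers. The forecaster judged that the endo form would bring repulsion with no benefit, and that exo would come lower within each pairing.

Here the level is ωB97M-V/def2-TZVP//B3LYP-D3(BJ)/def2-SVP in the gas phase, energies are told in electronic energy and a barrier is measured from the separated molecules, save where something else is named. The blind forecast that the barriers would rise in the order the exo substituted carbons bonded path, the endo substituted carbons bonded path, the exo substituted carbons apart path and the endo substituted carbons apart path does not hold: in rising order of the barrier in electronic energy above the separated molecules at ωB97M-V/def2-TZVP//B3LYP-D3(BJ)/def2-SVP in the gas phase: the endo substituted carbons apart path, -4.3 kcal/mol, and the exo substituted carbons apart path, -4.3 kcal/mol, and the endo substituted carbons bonded path, -4.1 kcal/mol, about the same; the exo substituted carbons bonded path, -2.0 kcal/mol.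

Let us look at those numbers pair by pair. Now the two apart paths: the barrier in electronic energy above the separated molecules at ωB97M-V/def2-TZVP//B3LYP-D3(BJ)/def2-SVP in the gas phase of the endo substituted carbons apart path and that of the exo substituted carbons apart path lie 0.0 kcal/mol apart, which counts as about the same. On that pair, the exo substituted carbons apart path and the endo substituted carbons apart path lie too close to name a winner. Beside them stands the endo bonded path: the barrier in electronic energy above the separated molecules at ωB97M-V/def2-TZVP//B3LYP-D3(BJ)/def2-SVP in the gas phase of the endo substituted carbons bonded path and that of the exo substituted carbons apart path lie 0.2 kcal/mol apart, which counts as about the same. The remaining path is the exo bonded one: the barrier in electronic energy above the separated molecules at ωB97M-V/def2-TZVP//B3LYP-D3(BJ)/def2-SVP in the gas phase of the exo substituted carbons bonded path lies 2.3 kcal/mol above that of the exo substituted carbons apart path.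

Next, what do the four transition states look like? At each of them the reacting atoms form a ring of five atoms. Charges are IAO charges and bond orders are Wiberg bond orders in the IAO basis, at B3LYP-D3(BJ)/def2-SVP. The transition state is early in all four paths. Take the exo substituted carbons apart path: the two forming bonds have made 19% of their change in bond order on average at the transition state of the exo substituted carbons apart path. At the transition state of the exo substituted carbons apart path, C5-C4 and C1-C3 are about equally far along. The endo substituted carbons apart path comes next: the two forming bonds have made 21% of their change in bond order on average at the transition state of the endo substituted carbons apart path, and at the transition state of the endo substituted carbons apart path, C5-C4 and C1-C3 are about equally far along. Over on the bonded side, the two forming bonds have made 19% of their change in bond order on average at the transition state of the exo substituted carbons bonded path, and the two forming bonds have made 20% of their change in bond order on average at the transition state of the endo substituted carbons bonded path.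

How evenly do the two forming bonds run on each path? In rising order of the synchronicity at the transition state: the endo substituted carbons bonded path, 0.74, and the exo substituted carbons bonded path, 0.74, about the same; the exo substituted carbons apart path, 0.96, and the endo substituted carbons apart path, 0.98, about the same.

You can also ask how the alkene carbons look in charge. On one exo path the calculation finds C3 with a charge of -0.30 e at the transition state of the exo substituted carbons apart path and C4 with a charge of -0.23 e. The alkene carbons on the other exo path show C4 with a charge of -0.26 e at the transition state of the exo substituted carbons bonded path and C3 with a charge of -0.27 e.

And what of the products at the far side of these paths? In rising order of the reaction energy in electronic energy between the separate, relaxed molecules of the two sides at ωB97M-V/def2-TZVP//B3LYP-D3(BJ)/def2-SVP in the gas phase: the endo substituted carbons apart path, -73.3 kcal/mol, and the exo substituted carbons apart path, -72.9 kcal/mol, and the endo substituted carbons bonded path, -72.5 kcal/mol, about the same; the exo substituted carbons bonded path, -70.5 kcal/mol.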